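`C/[C:7](C1OCCO1)=[S+:9]\[O-:3].FC(F)(F)[CH:6]=[CH2:5]>>C[C@@:7]1(C2OCCO2)[S:9][O:3][C@H:6](C(F)(F)F)[CH2:5]1`

`C/[C:7](C1OCCO1)=[S+:9]\[O-:3].O=C[CH:6]=[CH2:5]>>C[C@@:7]1(C2OCCO2)[S:9][O:3][C@H:6](C=O)[CH2:5]1`

One class holds both reactions shown: taken from left to right as drawn, either one is a 1,3-dipolar cycloaddition of a sulfine (a thiocarbonyl oxide) to an alkene.

One swap tells the two apart: the group on C6 is a trifluoromethyl group in the trifluoromethyl member and a formyl group in the formyl member. On the left-hand side of both stand two molecules. One is the same sulfine in each: C7 carries a methyl group and a dioxolane ring and is double-bonded to S9, and S9, drawn with a positive charge, carries O3, drawn with a negative charge. The other is the alkene, with a methylene end at C5 double-bonded to C6, and C6 holds one hydrogen and the varied group. On the right-hand side of each stands one molecule, a ring of five atoms running C7, S9, O3, C6, C5 and back to C7. The right-hand side has two bonds that the left-hand side lacks: C7-C5 forms and O3-C6 forms. C7-S9 drops to a single bond, C5-C6 drops to a single bond, and the charges on S9 and O3 are gone. C7 and C6 are drawn as stereocentres in the ring. The changed group sits directly on C6 on both sides, so it stands on an atom whose bonds change: on the left on an alkene carbon, on the right on a ring carbon bonded to O3 and C5. None of the group's own bonds changes.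

Right-hand side less left-hand side, taken between the separate, relaxed molecules of the two sides: that is either member's reaction energy; a difference of 1.0 kcal/mol or less is too close to call; above that, the lower reaction energy is the more negative or less positive one; the structures of reactants and products were optimised once, at B3LYP-D3(BJ)/def2-SVP, and both levels use them; the reaction energies compared are electronic ones, for the gas phase.

For the reaction energy at B3LYP-D3(BJ)/def2-SVP the calculation returns -44.7 kcal/mol for the trifluoromethyl member and -41.8 kcal/mol for the formyl member; the two differ by 2.9 kcal/mol, with the trifluoromethyl member the lower.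

The reaction energies at ωB97M-V/def2-TZVP are -36.6 kcal/mol (the trifluoromethyl member) and -34.0 kcal/mol (the formyl member); the trifluoromethyl member's reaction energy is the lower of the two, by 2.6 kcal/mol.

Run the formyl member's reaction forwards and the trifluoromethyl member's backwards, on paper: the energy of that exchange is the formyl member's reaction energy less the trifluoromethyl member's.

The shifts from B3LYP-D3(BJ)/def2-SVP to ωB97M-V/def2-TZVP are +8.1 kcal/mol (the trifluoromethyl member) and +7.8 kcal/mol (the formyl member); the difference was +2.9 kcal/mol and becomes +2.6 kcal/mol: a change of 0.3 kcal/mol.

Within the class (480 counted pairs from 376 reactions), a reaction energy shifts by 8.2 kcal/mol in the median, a difference by 0.8 kcal/mol (sizes only); eight in ten differences change by 1.7 kcal/mol at most; of 374 pairs with a lower member at B3LYP-D3(BJ)/def2-SVP, that member is still the lower at ωB97M-V/def2-TZVP in 318, the other one in 3, and the call is too close in 53; that count includes this pair.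

Looking ahead to the next pair of this class, the difference at B3LYP-D3(BJ)/def2-SVP serves as the estimate at ωB97M-V/def2-TZVP, to within 1.7 kcal/mol eight times out of ten; the lower member stays the lower in 318 of 374 pairs that can be ranked; one reaction energy alone shifts by 8.2 kcal/mol in the median, at least double the 0.8 kcal/mol of a difference; whether either level is right in itself, these counts do not say.

Held against that rule, this pair's difference changes by 0.3 kcal/mol, within the rule's 1.7 kcal/mol; the trifluoromethyl member stays the lower member, at B3LYP-D3(BJ)/def2-SVP and at ωB97M-V/def2-TZVP.

How often such an estimate holds was counted on some computed cases of the class; for further cases it may hold less often.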